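`Clc1ccc([C:1]#[N+:4][S-:7])cc1.CCO[C:2]#[CH:5]>>CCO[c:2]1[s:7][n:4][c:1](-c2ccc(Cl)cc2)[cH:5]1`

`Fc1ccccc1[C:1]#[N+:4][S-:7].CCO[C:2]#[CH:5]>>CCO[c:2]1[s:7][n:4][c:1](-c2ccccc2F)[cH:5]1`

The two reactions drawn here belong to one class: read from left to right, each is a 1,3-dipolar cycloaddition of a nitrile sulfide to an alkyne.

In both the 4-chlorophenyl member and the 2-fluorophenyl member, the alkyne is ethoxyethyne: a carbon-carbon triple bond between C2, which carries the ethoxy group through its oxygen, and C5, which carries a hydrogen. The other partner is in each case a nitrile sulfide, a chain of C1, N4 and S7 with a triple bond between C1 and N4, a formal positive charge on N4 and a formal negative charge on S7. Two new bonds form in both reactions: C1-C5 joins the carbon end of the nitrile sulfide to the alkyne carbon bearing hydrogen, and S7-C2 joins its sulfur end to the alkyne carbon bearing oxygen. Neither drawing has a bond that breaks outright: C1-N4 and C5-C2, both drawn triple in the reactants, remain as bonds of the new ring. That ring has five atoms: S7, N4, C1, C5 and C2. The one group that differs is the aryl group on C1, an atom that gains a bond. In the 4-chlorophenyl member the chlorine stands para, on the ring carbon opposite the one bonded to C1; in the 2-fluorophenyl member the fluorine stands ortho, on a ring carbon next to the one bonded to C1. Each product is an isothiazole with the ethoxy group on C2, a hydrogen on C5 and the aryl group of its member on C1.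

At 1.0 kcal/mol or less a gap counts as too close to call; the barriers are given in electronic energy, in the gas phase; the geometries come from B3LYP-D3(BJ)/def2-SVP for both levels; the two barriers have the same kind of zero: the separated molecules.

At B3LYP-D3(BJ)/def2-SVP, the 4-chlorophenyl member has a barrier of 3.2 kcal/mol and the 2-fluorophenyl member one of 8.2 kcal/mol: the 4-chlorophenyl member has the lower barrier, by 5.0 kcal/mol.

For the 4-chlorophenyl member the barrier at B3LYP-D3(BJ)/def2-TZVP is 6.1 kcal/mol, for the 2-fluorophenyl member it is 10.2 kcal/mol; between the two lies a gap of 4.1 kcal/mol, the 4-chlorophenyl member being the lower.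

Going from B3LYP-D3(BJ)/def2-SVP to B3LYP-D3(BJ)/def2-TZVP, the barrier of the 4-chlorophenyl member moves by +2.9 kcal/mol, that of the 2-fluorophenyl member by +2.0 kcal/mol; the gap, the 2-fluorophenyl member's barrier less the 4-chlorophenyl member's, goes from +5.0 kcal/mol to +4.1 kcal/mol: a move of 0.9 kcal/mol.

With 312 pairs of 247 reactions of this class counted, the median size of a barrier's move is 2.2 kcal/mol, that of a gap's move 0.2 kcal/mol; 0.6 kcal/mol or less is the move of eight gaps in ten; the order that is called at B3LYP-D3(BJ)/def2-SVP, in 99 pairs, stands at B3LYP-D3(BJ)/def2-TZVP in 81, is turned round in none and is too close to call in 18; the count takes in this pair too.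

Should a further pair of this class come up, the gap at B3LYP-D3(BJ)/def2-TZVP is usually found within 0.6 kcal/mol of the gap at B3LYP-D3(BJ)/def2-SVP; the barriers themselves move at least twice as far: 2.2 kcal/mol in the median against 0.2 kcal/mol; the 0.6 kcal/mol comes from the spread of the gaps' moves and says nothing of the error of either level.

This pair's own move of the gap, 0.9 kcal/mol, lies beyond the 0.6 kcal/mol that covers eight cases of ten; the 4-chlorophenyl member has the lower barrier at B3LYP-D3(BJ)/def2-SVP and at B3LYP-D3(BJ)/def2-TZVP alike: the order holds.

How often such an estimate holds was counted on some computed cases of the class; for further cases it may hold less often.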